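`C=C[N:3]=[N+:7]=[N-:5].CC(C)/[CH:9]=[CH:4]\C`

N3-C4 and N5-C9 are the two bonds that have to be made in `C=C[N:3]=[N+:7]=[N-:5].CC(C)/[CH:9]=[CH:4]\C>>C=C[N:3]1[N:7]=[N:5][C@H:9](C(C)C)[C@@H:4]1C`. Nothing is drawn as breaking outright, yet two drawn double bonds change: C4-C9 drops to a single bond, and N3-N7 drops to a single bond as well. The nitrogens N3, N7 and N5 stay joined in a chain, and N3 carries the vinyl group, whose carbon-carbon double bond stands untouched on both sides of the arrow. On the alkene, C4 carries the methyl group and C9 the isopropyl group. The formal charges on N7 and N5 disappear from the drawing, and the new ring holds five atoms: N3, N7, N5, C9 and C4.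

The step drawn here, read from left to right, is a 1,3-dipolar cycloaddition of an azide to an alkene.

Three things stay open once the structures are read. How high is the climb to the saddle point? From which starting point is that height counted, and how far does the choice of starting point move it? And does the number stay put when the same structures are treated at other levels of theory?

Take the height itself. Unless something else is named, barriers are counted from the separated molecules and given in electronic energy, in the gas phase, at ωB97M-V/def2-TZVP//B3LYP-D3(BJ)/def2-SVP. On that count the step faces a barrier of 21.1 kcal/mol in electronic energy above the separated molecules at ωB97M-V/def2-TZVP//B3LYP-D3(BJ)/def2-SVP in the gas phase.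

Next comes the starting point. The path from the saddle point toward the reactant side ends in a minimum, the complex of the two partners, and that complex is a zero of its own. The same saddle point then carries a barrier of 24.5 kcal/mol in electronic energy above the complex of the two partners at ωB97M-V/def2-TZVP//B3LYP-D3(BJ)/def2-SVP in the gas phase. How far apart do the two zeros lie at the level of the geometries? Counted from the complex of the two partners the barrier in electronic energy at B3LYP-D3(BJ)/def2-SVP in the gas phase is 4.9 kcal/mol higher than counted from the separated molecules. One caution: in a basis of this size each partner borrows the other's basis functions once the two are close, which lowers the complex and the transition state by a few kcal/mol against the separated molecules (basis-set superposition).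

The third question keeps the geometries as they are and changes only the level at which their energies are evaluated. What does each level give? Level after level on the same structures (the saddle point and the minima on both sides, from B3LYP-D3(BJ)/def2-SVP), the barrier in electronic energy above the separated molecules in the gas phase reads 14.2 kcal/mol at B3LYP-D3(BJ)/def2-SVP, 19.9 kcal/mol at M06-2X/6-311+G(d,p), 18.8 kcal/mol at ωB97X-D/def2-SVP, 23.0 kcal/mol at ωB97X-D/def2-TZVP and 21.1 kcal/mol at ωB97M-V/def2-TZVP. Three of these levels can also be set against the level of the geometries, one shift at a time. Shift by shift, going from B3LYP-D3(BJ)/def2-SVP to M06-2X/6-311+G(d,p)//B3LYP-D3(BJ)/def2-SVP, in electronic energy in the gas phase, raises the barrier, counted from the separated molecules, by 5.7 kcal/mol. Next, going from B3LYP-D3(BJ)/def2-SVP to ωB97X-D/def2-SVP//B3LYP-D3(BJ)/def2-SVP, in electronic energy in the gas phase, raises the barrier, counted from the separated molecules, by 4.6 kcal/mol. Then going from B3LYP-D3(BJ)/def2-SVP to ωB97X-D/def2-TZVP//B3LYP-D3(BJ)/def2-SVP, in electronic energy in the gas phase, raises the barrier, counted from the separated molecules, by 8.8 kcal/mol.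

Where does the step lead? Once N3-C4 and N5-C9 stand, the product is the ring `C=C[N:3]1[N:7]=[N:5][C@H:9](C(C)C)[C@@H:4]1C`, with the vinyl group on N3 and a double bond between N7 and N5. The path shows a reaction energy that comes to -23.9 kcal/mol in electronic energy between the minima at the two ends of the path at B3LYP-D3(BJ)/def2-SVP in the gas phase. The step ends with a reaction energy that comes to -28.7 kcal/mol in electronic energy between the minima at the two ends of the path at ωB97M-V/def2-TZVP//B3LYP-D3(BJ)/def2-SVP in the gas phase.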